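`Cc1ccc([C@@H:8]([O:2][C:9](C)=[O:1])[CH3:6])cc1>>C[C:9]([OH:1])=[O:2].Cc1ccc([CH:8]=[CH2:6])cc1`

`COC(=O)c1ccc([C@H:8]([CH3:6])[O:2][C:9](C)=[O:1])cc1>>COC(=O)c1ccc([CH:8]=[CH2:6])cc1.C[C:9](=[O:2])[OH:1]`

Each of the two reactions drawn here, read from left to right, is an ester pyrolysis (syn elimination of an acid from a carboxylic or carbonic ester).

In both reactions the reacting part is the same: an acetate ester of a secondary benzylic alcohol, in which C8 carries the methyl carbon C6, the ester oxygen O2 and a substituted phenyl ring, while O2 is joined to the carbonyl carbon C9, which bears the carbonyl oxygen O1 and a methyl group. The 4-methylphenyl member and the 4-(methoxycarbonyl)phenyl member have the same bond changes. H6 passes from C6 to O1: the H6-O1 bond forms, the H6-C6 bond breaks, and the C8-O2 bond breaks. C6-C8 rises to a double bond, O2-C9 rises to a double bond, and C9-O1 drops to a single bond. The reacting atoms H6, O1, C9, O2, C8 and C6 form a ring of six atoms at the transition state. The one group that is changed is the substituted phenyl group on C8, an atom that loses its bond to O2. In the 4-methylphenyl member the ring carbon para to the point of attachment carries a methyl group; in the 4-(methoxycarbonyl)phenyl member it carries a methyl ester group, bonded through its carbonyl carbon. That ring position lies outside the ring of reacting atoms. The products of each reaction are acetic acid and a styrene that keeps the para group of its member.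

No structure is optimised anew for the other kind of energy: geometries and harmonic frequencies are those of B3LYP-D3(BJ)/def2-SVP; the two barriers have the same kind of zero: the reactant at its lowest located minimum; the level and the medium stay the same throughout: B3LYP-D3(BJ)/def2-SVP, in the gas phase; at 1.0 kcal/mol or less a gap counts as too close to call; for the free energies every molecule counts as an ideal gas at 1 atm and 298.15 K. The barriers in electronic energy are 42.3 kcal/mol for the 4-methylphenyl member and 43.9 kcal/mol for the 4-(methoxycarbonyl)phenyl member: the two lie 1.6 kcal/mol apart, and the 4-methylphenyl member has the lower barrier. For the 4-methylphenyl member the barrier in free energy is 37.2 kcal/mol, for the 4-(methoxycarbonyl)phenyl member it is 38.0 kcal/mol; with 0.8 kcal/mol between the two, the barriers are too close to call. From electronic energy to free energy the 4-methylphenyl member's barrier moves by -5.1 kcal/mol and the 4-(methoxycarbonyl)phenyl member's by -5.9 kcal/mol; taken as the 4-(methoxycarbonyl)phenyl member's barrier less the 4-methylphenyl member's, the gap is +1.6 kcal/mol in electronic energy and +0.8 kcal/mol in free energy, a move of 0.8 kcal/mol. With 157 pairs of 169 reactions of this class counted, by size, the median move is 4.9 kcal/mol for a barrier and 0.4 kcal/mol for a gap, and eight gaps of ten move by 1.1 kcal/mol or less; where the gap is called in electronic energy, in 105 pairs, the order holds in free energy in 98, turns in none and is too close to call in 7; the count takes in this pair too. Should a further pair of this class come up, take the gap in electronic energy as the estimate of the gap in free energy, usually to within 1.1 kcal/mol; a barrier by itself moves by 4.9 kcal/mol in the median, at least twice as far as a gap (0.4 kcal/mol); these numbers are on the change of the kind of energy alone, not on how true the harmonic treatment is. Here the gap moves by 0.8 kcal/mol, which is within the allowance of 1.1 kcal/mol; the order of the two is called in electronic energy and too close to call in free energy.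

How often such an estimate holds was counted on some computed cases of the class; for further cases it may hold less often.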